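Take the bonds to be made and broken in `Cc1ccc([N+:3]([BH3-:4])=[CH2:5])cc1>>Cc1ccc([N:3]([BH2:4])[CH3:5])cc1`: H4-C5 forms and B4-H4 breaks. As drawn, from left to right, this step is a hydride shift from boron to carbon in the Lewis adduct of a borane and an imine. The step starts from the Lewis adduct of the borane and the imine, and the B-N bond stays; the saddle point and the path are computed here for that adduct alone, in the gas phase. What do you have on the left? One molecule, with a formal positive charge on N3 and a formal negative charge on B4. N3 is bonded to an aromatic ring, to B4 and, by a double bond, to C5. The ring carries a methyl group para to N3. B4 holds three hydrogens, H4 among them, and C5 is a methylene end with two hydrogens. Where does H4 go? It passes from B4 to C5, the carbon of the double bond. And the double bond itself? C5-N3 drops to a single bond. What do you have on the right? A neutral molecule, with no formal charge on any atom. C5 now holds three hydrogens, which makes it a methyl group on N3, and B4 holds two hydrogens. A solvent model enters by single points alone, on the geometries optimised in the gas phase; every barrier is taken from the reactant at its lowest located minimum; the level is B3LYP-D3(BJ)/def2-SVP throughout, and the kind of energy is electronic. For this step a barrier of 27.2 kcal/mol in the gas phase stands beside one of 28.9 kcal/mol in a conductor-like polarizable continuum model of toluene: the change of medium shifts the barrier by +1.7 kcal/mol. Looking at all 108 counted steps of this class, a median shift of +1.4 kcal/mol is found, and a span of +1.0 kcal/mol to +1.8 kcal/mol for eight of ten; this step belongs to those counted and lies within that span. With a further step of the class in view, add 1.4 kcal/mol to the value in the gas phase, and the result estimates that step's barrier in the conductor-like model of toluene, in most cases within 0.4 kcal/mol (so far does the span reach from its median); the margin is on the shift alone, not on how true the continuum model is. On the present step 27.2 kcal/mol plus 1.4 kcal/mol comes out at 28.6 kcal/mol; the calculation in the conductor-like model of toluene gives 28.9 kcal/mol; the two lie 0.3 kcal/mol apart, inside the margin; without the 1.4 kcal/mol of the rule the gap is 1.7 kcal/mol.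

How often such an estimate holds was counted on some computed cases of the class; for further cases it may hold less often.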